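On seeing `C1CCC([N+:10]#[C-:11])C1.Cl[c:8]1[n:6][n:2][c:5](Cl)[n:4][n:3]1>>Cl[C@:8]12[C:11](=[N:10]C3CCCC3)[C@:5](Cl)([N:2]=[N:6]1)[N:4]=[N:3]2`, the forecaster thought that the terminal carbon C11 would give its lone pair to a low-lying empty orbital of the ring.

The step drawn here, read from left to right, is a [4+1] cycloaddition of an isocyanide to a 1,2,4,5-tetrazine. Partner A is `[C-:11]#[N+:10]C1CCCC1`, which bears N10 and C11, and partner B is `Cl[c:8]1[n:6][n:2][c:5](Cl)[n:4][n:3]1`, which bears N2, N3, N4, C5, N6 and C8. Partner B is a six-membered ring of four nitrogens and two carbons, each carbon bearing a chlorine. On the product side C11 is bonded to C5 and to C8 and doubly bonded to N10, so C11-C8 and C11-C5 form in this step. N3-N4 and N2-N6 rise to a double bond, and C8-N3, C8-N6, N4-C5 and C5-N2 drop to a single bond.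

The forecaster argued that the four ring nitrogens and the two chlorines would pull density from C5 and C8. It reasoned that the lone pair and the sideways empty orbital of C11 would make the approach lopsided. The forecaster expected C11 to lean toward C5, and the bond to C8 would trail and close only past the saddle point. Two new carbon-carbon bonds should make the reaction clearly exothermic, and that should place the saddle point near the middle of the path. The forecaster judged that the ring would have to pucker to let both carbons reach C11 and that the orbital match would offset this cost.

In the optimised structure the saddle point carries a single imaginary frequency of 308i cm-1, and along the path the bonds change in one stage. The computed transition state has C11-C8 measuring 1.96 Å at the transition state. The forecast of 2.50 Å for C11-C8 proved 0.54 Å too long. On the other side of C11 the structure has C11-C5 measuring 2.11 Å. The forecast of 2.05 Å for C11-C5 proved 0.06 Å too short, which counts as a hit. For comparison, the path continues to C11-C8 measuring 1.62 Å at the product end of the path and C11-C5 measuring 1.60 Å.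

The bond orders give a second measure of the same geometry. By bond order is meant the Wiberg bond order in the IAO basis, by charge the IAO charge, at B3LYP-D3(BJ)/def2-SVP. The transition state has C11-C8 with a bond order of 0.42 at the transition state and C11-C5 with a bond order of 0.33. Expressed as progress, C11-C8 stands at 53% of its change in bond order, and C11-C5 stands at 40% of its change in bond order. On average the two forming bonds stand at 47% of their change in bond order, with a synchronicity of 0.86 at the transition state. Concerning the place of the saddle point on the path, the blind forecast that the transition state would be central holds: the saddle point is central. Inside the ring, the saddle point has N3-N4 with a bond order of 1.60 at the transition state and N2-N6 with a bond order of 1.58. Turning to the motion across the saddle point, of the stretching of the two forming bonds in the imaginary mode, C11-C8 makes up 70%, and of the stretching of the two forming bonds in the imaginary mode, C11-C5 makes up 30%.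

Between the isolated partners, the gap from the HOMO of partner B to the LUMO of partner A at B3LYP-D3(BJ)/def2-SVP, 7.8 eV, is larger than the gap from the HOMO of partner A to the LUMO of partner B at B3LYP-D3(BJ)/def2-SVP, 4.3 eV. In the computed saddle point, partner A has given up 0.27 e of charge at the transition state.

Energies enter at this stage. The setting, unless another is named: electronic energy, ωB97M-V/def2-TZVP//B3LYP-D3(BJ)/def2-SVP, the gas phase, with a barrier measured from the complex of the two partners. The cost of reaching this geometry is divided between the partners: the electronic distortion energy of partner A at B3LYP-D3(BJ)/def2-SVP in the gas phase, 0.5 kcal/mol, is smaller than that of partner B, 32.0 kcal/mol. Against that stands an electronic interaction energy of -25.1 kcal/mol between the two distorted partners at the transition state at B3LYP-D3(BJ)/def2-SVP in the gas phase.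

The height of the step itself remains. Level after level on the same structures (the saddle point and the minima on both sides, from B3LYP-D3(BJ)/def2-SVP), the barrier in electronic energy above the complex of the two partners in the gas phase reads 18.3 kcal/mol at B3LYP-D3(BJ)/def2-SVP, 16.1 kcal/mol at B3LYP/6-31G(d), 16.2 kcal/mol at B3LYP-D3(BJ)/6-31G(d), 12.0 kcal/mol at PBE0-D3(BJ)/def2-SVP and 19.7 kcal/mol at ωB97M-V/def2-TZVP. The blind forecast of 17.0 kcal/mol for the barrier in electronic energy above the complex of the two partners at ωB97M-V/def2-TZVP//B3LYP-D3(BJ)/def2-SVP in the gas phase proved 2.7 kcal/mol too low.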